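In the reaction `C/[CH:6]=[CH:3]/[CH:2]=[CH2:8].Fc1cc(F)cc([CH:9]=[O:5])c1>>C[C@@H:6]1[CH:3]=[CH:2][CH2:8][O:5][C@H:9]1c1cc(F)cc(F)c1`, C6 of the diene carries a methyl group, C8 at the other end is a bare methylene end, and C3 and C2 between them bear hydrogen alone. In the partner, C9 is the aldehyde carbon and bears a phenyl ring with two fluorine atoms, each meta to C9, while O5 carries no substituent. The step drawn here, read from left to right, is a hetero-Diels-Alder reaction of a diene with a heterodienophile. Two bonds must form, C6-C9 and C8-O5. In the drawn product, C9-O5, C6-C3 and C2-C8 each drop to a single bond, and C3-C2 rises to a double bond. C6, C3, C2, C8, O5 and C9 make up a six-membered ring there, with the methyl group and the difluorophenyl ring on neighbouring ring atoms.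

The saddle point and the minima on both sides were optimised at B3LYP-D3(BJ)/def2-SVP, and at this saddle point the reacting atoms form a ring of six atoms, in the exo shape. Every other level here is a single point on those structures. How high is the barrier at the level of the geometry, and how far does the number differ from level to level? What reaction energy goes with each barrier? The setting, unless another is named: electronic energy, B3LYP-D3(BJ)/def2-SVP, the gas phase, with a barrier measured from the separated molecules. For the step itself, the calculation finds a barrier of 21.0 kcal/mol above the separated molecules, in electronic energy at B3LYP-D3(BJ)/def2-SVP in the gas phase. Beside it stands a -21.4 kcal/mol reaction energy between the separate, relaxed molecules of the two sides, in electronic energy at B3LYP-D3(BJ)/def2-SVP in the gas phase.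

Removing the dispersion term on the same basis set gives a barrier of 31.0 kcal/mol above the separated molecules, in electronic energy at B3LYP/def2-SVP//B3LYP-D3(BJ)/def2-SVP in the gas phase. The reaction energy there is a -13.2 kcal/mol reaction energy between the separate, relaxed molecules of the two sides, in electronic energy at B3LYP/def2-SVP//B3LYP-D3(BJ)/def2-SVP in the gas phase. Put as a shift, at B3LYP-D3(BJ)/def2-SVP, in electronic energy, the D3(BJ) dispersion term lowers the barrier, counted from the separated molecules, by 10.0 kcal/mol.

Another functional comes next, on the same basis set, with a barrier of 19.0 kcal/mol above the separated molecules, in electronic energy at PBE0-D3(BJ)/def2-SVP//B3LYP-D3(BJ)/def2-SVP in the gas phase. Its partner figure is a -30.1 kcal/mol reaction energy between the separate, relaxed molecules of the two sides, in electronic energy at PBE0-D3(BJ)/def2-SVP//B3LYP-D3(BJ)/def2-SVP in the gas phase. Set against B3LYP-D3(BJ)/def2-SVP, PBE0-D3(BJ)/def2-SVP//B3LYP-D3(BJ)/def2-SVP lowers the barrier, counted from the separated molecules, by 2.0 kcal/mol; both barriers are in electronic energy in the gas phase.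

Changing the basis set of that functional brings a barrier of 21.4 kcal/mol above the separated molecules, in electronic energy at PBE0-D3(BJ)/def2-TZVP//B3LYP-D3(BJ)/def2-SVP in the gas phase. The step then has a -25.5 kcal/mol reaction energy between the separate, relaxed molecules of the two sides, in electronic energy at PBE0-D3(BJ)/def2-TZVP//B3LYP-D3(BJ)/def2-SVP in the gas phase. Set against B3LYP-D3(BJ)/def2-SVP, PBE0-D3(BJ)/def2-TZVP//B3LYP-D3(BJ)/def2-SVP moves the barrier, counted from the separated molecules, by 0.4 kcal/mol: the two values count as about the same; both barriers are in electronic energy in the gas phase.

Two further levels remain, each with its own functional. The first has a barrier of 25.9 kcal/mol above the separated molecules, in electronic energy at M06-2X/def2-TZVP//B3LYP-D3(BJ)/def2-SVP in the gas phase, and the step there shows a -24.3 kcal/mol reaction energy between the separate, relaxed molecules of the two sides, in electronic energy at M06-2X/def2-TZVP//B3LYP-D3(BJ)/def2-SVP in the gas phase. Set against B3LYP-D3(BJ)/def2-SVP, M06-2X/def2-TZVP//B3LYP-D3(BJ)/def2-SVP raises the barrier, counted from the separated molecules, by 4.9 kcal/mol; both barriers are in electronic energy in the gas phase. The second has a barrier of 26.3 kcal/mol above the separated molecules, in electronic energy at ωB97X-D/6-311+G(d,p)//B3LYP-D3(BJ)/def2-SVP in the gas phase, and the step there shows a -23.7 kcal/mol reaction energy between the separate, relaxed molecules of the two sides, in electronic energy at ωB97X-D/6-311+G(d,p)//B3LYP-D3(BJ)/def2-SVP in the gas phase. Set against B3LYP-D3(BJ)/def2-SVP, ωB97X-D/6-311+G(d,p)//B3LYP-D3(BJ)/def2-SVP raises the barrier, counted from the separated molecules, by 5.3 kcal/mol; both barriers are in electronic energy in the gas phase.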